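Bonds to make and break in `Fc1cccc([C:3]2=[CH:2][CH2:5][CH:6]=[CH:4][CH2:8]2)c1>>Fc1cccc(-[c:3]2[cH:2][cH:5][cH:6][cH:4][cH:8]2)c1.[H][H]`: H5-H8 has to form, and H5-C5 and C8-H8 have to break. The step drawn here, read from left to right, is a loss of dihydrogen from a cyclohexa-1,4-diene to an arene.

Notes on the reactant: a six-membered carbon ring, atoms in the order C3, C2, C5, C6, C4, C8, carrying a fluorophenyl ring on C3. In that substituent the fluorine stands meta to the bond joining the two rings. The drawn double bonds of the diene are C2-C3 and C4-C6. C2, C6 and C4 bear one hydrogen each, and C3 bears none.

The two reacting carbons are the methylene carbons C5 and C8. They stand across the ring from each other, with two ring atoms on either path between them. C5 lies between C2 and C6, both carbons bearing one hydrogen. C8 lies between C4 and C3, the carbon that bears the substituent. Neither reacting carbon carries the fluorophenyl ring itself. H5 leaves C5 and H8 leaves C8, and these two atoms make up the second product, dihydrogen.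

In the ring, C5-C2, C5-C6, C3-C8 and C8-C4 are drawn single in the reactant and gain double-bond character. The two double bonds drawn in the diene become bonds of the new ring. The fluorine and the bond between the two rings are untouched. What is new in the product is a second benzene ring in place of the diene, with C5 and C8 now bearing one hydrogen each.

Gas phase, electronic energies, barriers from the reactant at its lowest located minimum; the geometries come from B3LYP-D3(BJ)/def2-SVP. From B3LYP-D3(BJ)/def2-SVP to ωB97M-V/def2-TZVP this step's barrier goes from 46.3 kcal/mol to 49.5 kcal/mol: by +3.2 kcal/mol. For that change the class's median is +3.6 kcal/mol over 73 steps computed alike; eight of ten lie between +3.2 kcal/mol and +4.0 kcal/mol; this step lies at the lower edge of that span. The barrier at B3LYP-D3(BJ)/def2-SVP with the class's median added came within 0.4 kcal/mol of the barrier at ωB97M-V/def2-TZVP in eight of ten or more of these steps: allow for as much on a next step of the class. For this step the sum is 49.9 kcal/mol and the barrier at ωB97M-V/def2-TZVP 49.5 kcal/mol: 0.4 kcal/mol apart, within the allowance.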